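What does it take to break this ring, `C[C@@:4]1(C(F)F)[CH2:5][O:7][C:3]1=O>>C[C:4](C(F)F)=[C:3]=O.[CH2:5]=[O:7]`, how high is the barrier, and what does the transition state look like?

The forecaster pictured a four-membered lactone ring falling apart into two unsaturated fragments, with nothing but the structures to go on. As drawn, from left to right, this step is a [2+2] cycloreversion of a beta-lactone to a ketene and a carbonyl compound.

Let us read the drawing slowly. C4 carries a methyl group and a difluoromethyl group, and C5 is a methylene end. C3 is the carbonyl carbon, and O7 joins it to C5. C4-C5 breaks and O7-C3 breaks. The ketene holds C4 and C3, and the formaldehyde holds C5 and O7.

Now follow the reasoning from those structures. The forecaster reasoned that the two groups on C4 would weaken C4-C5. It also reasoned that O7 would keep donating into the carbonyl and that O7-C3 would stay the tighter of the two. At the transition state it expected C4-C5 to be essentially broken and O7-C3 to be moderately stretched. The forecaster reasoned that the barrier would come from the price of breaking a carbon-carbon sigma bond and a carbon-oxygen single bond to make cumulated double bonds. It expected the opening of the small ring and the groups on C4 to take some of that price off. The forecaster judged that the transition state would be late because the step should be uphill in enthalpy with one bond almost severed.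

Now to the calculation, one question at a time. The first thing to pin down is the transition state itself. The calculation locates it with a single imaginary frequency of 506i cm-1. Of the stretching of the two breaking bonds in the imaginary mode, O7-C3 makes up 76%.

Next come the two breaking bonds, one at a time. For the carbon-carbon bond, the computed structures have a C4-C5 distance of 1.54 Å at the reactant end of the path and a C4-C5 distance of 2.24 Å at the transition state. The forecast of 2.30 Å for C4-C5 came out 0.06 Å too long, which counts as a hit. The carbon-oxygen bond has an O7-C3 distance of 1.37 Å at the reactant end of the path and an O7-C3 distance of 1.88 Å at the transition state. The forecast of 1.85 Å for O7-C3 came out 0.03 Å too short, which counts as a hit.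

Distances are one measure, so let us also ask how much of each bond is left. To put that in numbers, note that the bond orders are of Wiberg's kind, in the IAO basis and the charges are IAO charges, at B3LYP-D3(BJ)/def2-SVP. The breaking bonds appear as C4-C5 with a bond order of 0.33 at the transition state and O7-C3 with a bond order of 0.36. The two other ring bonds appear as C4-C3 with a bond order of 1.32 and C5-O7 with a bond order of 1.45. The two breaking bonds have made 66% of their change in bond order on average. The same structure has a synchronicity of 1.00 at the transition state. Along the path the bonds change in one stage. The blind forecast that the transition state would be late holds: this is a late transition state.

That leaves the energies, the part of your question we have saved for the end. For these, barriers are counted from the minimum at the reactant end of the path; unless something else is named they are given in free energy (harmonic, 1 atm), in the gas phase, at ωB97X-D/def2-SVP//B3LYP-D3(BJ)/def2-SVP. The overall step comes with a reaction energy of 29.8 kcal/mol in free energy (harmonic, 1 atm) between the minima at the two ends of the path at ωB97X-D/def2-SVP//B3LYP-D3(BJ)/def2-SVP in the gas phase. The climb itself comes out as a barrier of 65.4 kcal/mol in free energy (harmonic, 1 atm) above the minimum at the reactant end of the path at ωB97X-D/def2-SVP//B3LYP-D3(BJ)/def2-SVP in the gas phase. The blind forecast of 50.0 kcal/mol for the barrier in free energy (harmonic, 1 atm) above the minimum at the reactant end of the path at ωB97X-D/def2-SVP//B3LYP-D3(BJ)/def2-SVP in the gas phase came out 15.4 kcal/mol too low.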